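`Fc1cccc([C:9]2=[CH:3][CH:6]=[CH:5][C@@H:1]2[SiH3:4])c1>>Fc1cccc([C:9]2([SiH3:4])[CH:3]=[CH:6][CH:5]=[CH:1]2)c1`

`CO[C:9]1=[CH:3][CH:6]=[CH:5][C@@H:1]1[SiH3:4]>>CO[C:9]1([SiH3:4])[CH:3]=[CH:6][CH:5]=[CH:1]1`

Read from left to right, both reactions drawn here are of one class: each is a [1,5]-sigmatropic shift of a silyl group around a cyclopentadiene ring.

The single change between the two structures is the group on C9: a 3-fluorophenyl ring in the 3-fluorophenyl member and a methoxy group, attached through its oxygen, in the methoxy member. Each reactant is a cyclopentadiene, a five-membered carbon ring with two double bonds, and carries a silyl group on the one saturated ring carbon. That carbon is C1, which also holds a hydrogen and has C9 and C5 as its ring neighbours. As drawn, C9 and C3 share one double bond, and C6 and C5 share the other. In both reactions Si4-C9 forms and Si4-C1 breaks, and the silyl group passes from C1 to the adjacent ring atom C9. In the same step C9-C3 and C6-C5 drop to single bonds, while C1-C5 and C3-C6 rise to double bonds. The varied group thus stands directly on a reacting atom: C9, the atom that gains the bond to Si4. Each product is again a cyclopentadiene, now with C9 as its saturated ring carbon, bearing both the silyl group and the varied group, and C1 keeps its hydrogen.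

Two barriers that lie 1.0 kcal/mol or less apart count as too close to call; for either member a barrier is the height above the reactant at its lowest located minimum; all barriers here come from one level, B3LYP-D3(BJ)/def2-SVP, in the gas phase; one set of geometries, from B3LYP-D3(BJ)/def2-SVP, serves both kinds of energy, and the harmonic frequencies come from there too; a free energy here means 298.15 K and an ideal gas at 1 atm for every molecule.

In electronic energy, the 3-fluorophenyl member has a barrier of 17.1 kcal/mol and the methoxy member one of 20.9 kcal/mol: the 3-fluorophenyl member has the lower barrier, by 3.8 kcal/mol.

In free energy the calculation gives 17.3 kcal/mol for the 3-fluorophenyl member and 21.2 kcal/mol for the methoxy member; between the two lies a gap of 3.9 kcal/mol, the 3-fluorophenyl member being the lower.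

With the change of the kind of energy the 3-fluorophenyl member's barrier moves by +0.2 kcal/mol and the methoxy member's by +0.3 kcal/mol; with its sign, as the methoxy member's barrier less the 3-fluorophenyl member's, the gap reads +3.8 kcal/mol and then +3.9 kcal/mol: a move of 0.1 kcal/mol.

Across 132 counted pairs of 107 reactions in this class, barriers move by 0.5 kcal/mol in the median, gaps by 0.3 kcal/mol, each taken without its sign; in eight of ten pairs the gap moves by 0.6 kcal/mol at most; of the 98 pairs whose gap is called in electronic energy, the order in free energy is the same in 93, the reverse in none and too close to call in 5; this pair is one of those counted.

With a further pair of the class in view, the gap in free energy is usually found within 0.6 kcal/mol of the gap in electronic energy; the barriers themselves move somewhat further: 0.5 kcal/mol in the median against 0.3 kcal/mol, less than twice as far; none of these numbers says how accurate the harmonic treatment is.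

For this pair the gap's move is 0.1 kcal/mol: within the 0.6 kcal/mol that covers eight cases of ten; the pair's order holds: the 3-fluorophenyl member has the lower barrier in electronic energy and in free energy.

How often such an estimate holds was counted on some computed cases of the class; for further cases it may hold less often.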